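Both reactions start from the same dipole, `C=[NH+][CH2-]`, and a terminal alkene, and the structures as drawn differ in one group only. In `[CH2:9]=[CH:3]N(C)C(C)=O` the carbon C3 carries an acetyl(methyl)amino group, attached through its nitrogen; in `[CH2:9]=[CH:3]CCC` the same carbon carries a propyl group. The other alkene carbon, C9, is an unsubstituted methylene end in both. The acetyl(methyl)amino member is drawn as `[CH2:2]=[NH+:4][CH2-:5].CC(=O)N(C)[CH:3]=[CH2:9]>>CC(=O)N(C)[C@H:3]1[CH2:5][NH:4][CH2:2][CH2:9]1`. Two new bonds, C2-C9 and C5-C3, form in each member, C9-C3 and C2-N4 drop to single bonds, and a five-membered ring closes through N4. The varied group stands directly on C3, an atom at which a new bond forms.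

From these structures the forecaster reasoned that the barrier would depend mostly on the acceptor quality of the alkene. A plain propyl chain was thought to leave the alkene essentially unactivated. The forecaster reasoned that the nitrogen lone pair would polarize the double bond toward C9 and make C3 a good match for C5. It reasoned that conjugation with the carbonyl would also lower the empty orbital of the alkene. The forecaster expected an additional contact between the carbonyl oxygen and the hydrogen on N4. The forecaster judged that these effects would outweigh the size of the amide group. The forecaster concluded that the acetyl(methyl)amino member would have the lower barrier by a stated margin.

Read every energy as electronic energy at ωB97M-V/def2-TZVP on geometries from B3LYP-D3(BJ)/def2-SVP in the gas phase unless the sentence names something else, and every barrier as measured from the separated molecules. The blind forecast that the acetyl(methyl)amino member would have the lower barrier does not hold: the barrier in electronic energy above the separated molecules at ωB97M-V/def2-TZVP//B3LYP-D3(BJ)/def2-SVP in the gas phase for the propyl member, 1.2 kcal/mol, is lower than that for the acetyl(methyl)amino member, 2.9 kcal/mol. On the size of the gap, the blind forecast of 3.0 kcal/mol for the gap by which the acetyl(methyl)amino member would lie below the other, both barriers taken in electronic energy above the separated molecules at ωB97M-V/def2-TZVP//B3LYP-D3(BJ)/def2-SVP in the gas phase, came out 4.7 kcal/mol too large. In the calculation, the barrier in electronic energy above the separated molecules at ωB97M-V/def2-TZVP//B3LYP-D3(BJ)/def2-SVP in the gas phase of the acetyl(methyl)amino member lies 1.7 kcal/mol above that of the propyl member.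

The transition states come next. Bond orders are Wiberg bond orders in the IAO basis and charges are IAO charges, at B3LYP-D3(BJ)/def2-SVP. The varied group stands on C3, and the bonds to ask about are C5-C3 at that carbon and C2-C9 at the methylene end. At the transition state of the acetyl(methyl)amino member, C2-C9 and C5-C3 are about equally far along. Likewise, C2-C9 and C5-C3 are about equally far along at the transition state of the propyl member. The transition state is early in both members. The two members are about the same in the share of its change in bond order that C2-C9 has made, the share of its change in bond order that C5-C3 has made, the charge on C2, the charge on C5 and the charge on C9, all at the transition state. The two members differ at the substituted carbon itself: the charge on C3 at the transition state of the acetyl(methyl)amino member, -0.10 e, is more positive than that at the transition state of the propyl member, -0.15 e.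

The step ends in the ring `CC(=O)N(C)[C@@H]1CCNC1` and its propyl counterpart `CCC[C@@H]1CCNC1`, and the reaction energy in electronic energy between the separate, relaxed molecules of the two sides at ωB97M-V/def2-TZVP//B3LYP-D3(BJ)/def2-SVP in the gas phase for the acetyl(methyl)amino member, -68.7 kcal/mol, is higher than that for the propyl member, -72.4 kcal/mol. The level used for the geometries gives a second view of the barriers: the barrier in electronic energy above the separated molecules at B3LYP-D3(BJ)/def2-SVP in the gas phase for the propyl member, -1.0 kcal/mol, and that for the acetyl(methyl)amino member, -0.1 kcal/mol, are about the same.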